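`CC(C)[C:6]#[N+:9][O-:1].C[C:8]#[C:5]C>>CC(C)[c:6]1[n:9][o:1][c:5](C)[c:8]1C`

`Fc1ccc([C:6]#[N+:9][O-:1])cc1.C[C:8]#[C:5]C>>C[c:8]1[c:6](-c2ccc(F)cc2)[n:9][o:1][c:5]1C`

The two reactions drawn here belong to one class: read from left to right, each is a 1,3-dipolar cycloaddition of a nitrile oxide to an alkyne.

Notes to self: the single change is the group on C6, an isopropyl group in the isopropyl member and a 4-fluorophenyl group in the 4-fluorophenyl member. That group sits directly on a reacting atom: C6 is a carbon that takes on a new bond. In the isopropyl member, C6 is bonded to the central carbon of the group, which carries two methyl groups. In the 4-fluorophenyl member, a benzene ring is joined to C6 through one ring carbon, and the fluorine stands on the ring carbon opposite it.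

Each member starts from two molecules. One is a nitrile oxide: C6 is triple-bonded to N9, N9 is formally positive and singly bonded to O1, and O1 is formally negative. The other is the same alkyne in both members, a four-carbon chain with C8-C5 as its triple bond and a methyl group on each of C8 and C5.

Two bonds form, C6-C8 and O1-C5, and no bond breaks as drawn. C6-N9 and C8-C5 are drawn as triple bonds on the left and as ring bonds on the right. Each product is an isoxazole, a five-membered ring running O1, N9, C6, C8, C5 and back to O1, with methyl groups on C5 and C8 and the member's own group on C6.

Either member's barrier starts from the separated molecules; the level and the medium stay the same throughout: B3LYP-D3(BJ)/def2-SVP, in the gas phase; each structure is optimised at B3LYP-D3(BJ)/def2-SVP, and the harmonic frequencies are computed on it at the same level; gaps of 1.0 kcal/mol or less are left uncalled; 298.15 K and 1 atm, ideal gas, are the conditions of the free energies; two freely moving molecules have become one body at the saddle point, which trades translation and rotation for vibration, and the free energy counts this trade where the electronic energy does not.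

In electronic energy the calculation gives 13.0 kcal/mol for the isopropyl member and 13.2 kcal/mol for the 4-fluorophenyl member; the gap, 0.2 kcal/mol, is too close to call.

The isopropyl member's barrier stands at 26.6 kcal/mol and the 4-fluorophenyl member's at 25.2 kcal/mol in free energy; between the two lies a gap of 1.4 kcal/mol, the 4-fluorophenyl member being the lower.

The change from electronic energy to free energy moves the isopropyl member's barrier by +13.6 kcal/mol and the 4-fluorophenyl member's by +12.0 kcal/mol; the gap, the 4-fluorophenyl member's barrier less the isopropyl member's, goes from +0.2 kcal/mol to -1.4 kcal/mol: a move of 1.6 kcal/mol.

With 244 pairs of 171 reactions of this class counted, a barrier's move has a median size of 12.2 kcal/mol, a gap's move one of 0.6 kcal/mol, and eight of ten gaps move by no more than 1.3 kcal/mol; taken over the 130 pairs whose gap is called in electronic energy: the same order in free energy in 106, the other order in 1, too close to call in 23; this pair is one of those counted.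

When a further pair of the class is taken up, the gap in free energy is usually found within 1.3 kcal/mol of the gap in electronic energy; against a gap's 0.6 kcal/mol, a barrier's own median move is 12.2 kcal/mol: twice as much or more; the 1.3 kcal/mol comes from the spread of the gaps' moves and says nothing of the error of the harmonic treatment.

This pair's own move of the gap, 1.6 kcal/mol, lies beyond the 1.3 kcal/mol that covers eight cases of ten; the order of the two is too close to call in electronic energy and called in free energy, with the 4-fluorophenyl member the lower.

How often such an estimate holds was counted on some computed cases of the class; for further cases it may hold less often.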